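Question: in `Cc1ccc(/[N:4]=[CH:1]/[O:8][c:2]2ccccc2)cc1>>Cc1ccc([N:4]([CH:1]=[O:8])[c:2]2ccccc2)cc1`, which bonds between the labelled atoms have to be made and broken, with C2-N4 and C2-O8 as the two to begin from, and what barrier does this step carry?

As drawn, from left to right, this step is a Chapman rearrangement.

Answer: C2-N4 forms and C2-O8 breaks. In the same step, C1-N4 drops to a single bond and O8-C1 rises to a double bond.

The reactant, `Cc1ccc(/[N:4]=[CH:1]/[O:8][c:2]2ccccc2)cc1`, is a neutral open chain with a six-membered carbon ring at each end. At its centre stands the chain N4, C1, O8, in which C1 is double-bonded to N4, single-bonded to O8, and carries one hydrogen. N4 has two neighbours: C1 and a ring carbon of a phenyl ring with a methyl group at the position opposite N4. O8 bridges C1 and C2. C2 is a carbon of an otherwise unsubstituted phenyl ring, and O8 is its one substituent.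

O8 and N4 are both bonded to C1, so C2 leaves one end of this three-atom chain and joins the other. The phenyl ring stays whole and remains attached through C2. The hydrogen on C1 and the methyl-bearing ring stay where they are, and the reactant and product are neutral isomers.

The product, `Cc1ccc([N:4]([CH:1]=[O:8])[c:2]2ccccc2)cc1`, has the new C2-N4 bond: N4 now bears three carbon neighbours, namely C2, C1 and the methyl-bearing ring, while C1 is a formyl carbon with its hydrogen and a terminal O8.

Both barriers are electronic energies in the gas phase, counted from the reactant at its lowest located minimum, on geometries from B3LYP-D3(BJ)/def2-SVP.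

At B3LYP-D3(BJ)/def2-SVP this step's barrier is 44.5 kcal/mol, at ωB97M-V/def2-TZVP 44.9 kcal/mol: a move by +0.4 kcal/mol.

In its class, 102 steps computed alike, the same change comes to +0.3 kcal/mol in the median and to between -0.8 kcal/mol and +1.2 kcal/mol in eight of ten: this step lies inside that span.

The class's median move, +0.3 kcal/mol, is small: what counts on a next step of this class computed alike is the allowance: the barrier at B3LYP-D3(BJ)/def2-SVP with the median added came within 1.1 kcal/mol of the barrier at ωB97M-V/def2-TZVP in eight of ten or more of these steps.

On this step itself 44.5 kcal/mol with the median added gives 44.8 kcal/mol, 0.1 kcal/mol from the 44.9 kcal/mol at ωB97M-V/def2-TZVP: within that allowance.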